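`O=[S:1]1(=O)[CH2:7][CH:8]=[CH:6][CH:9]=[C:10](c2c(F)c(F)c(F)c(F)c2F)[CH2:2]1`

Two methylene carbons, C7 and C2, sit on the sulfur S1 in `O=[S:1]1(=O)[CH2:7][CH:8]=[CH:6][CH:9]=[C:10](c2c(F)c(F)c(F)c(F)c2F)[CH2:2]1`, and S1 also carries two oxygens, each drawn with a double bond. The ring counts seven atoms: S1, C7, C8, C6, C9, C10 and C2. Beside C7 stands C8, one end of the double bond C8-C6. Beside C2 stands C10, which bears a pentafluorophenyl group and is the other end of the double bond C9-C10. The single bond C6-C9 joins these two double bonds, so the ring holds a conjugated diene. C8, C6 and C9 each carry one hydrogen, and C7 and C2 carry two each. The step as drawn is `O=[S:1]1(=O)[CH2:7][CH:8]=[CH:6][CH:9]=[C:10](c2c(F)c(F)c(F)c(F)c2F)[CH2:2]1>>O=[S:1]=O.Fc1c(F)c(F)c([C:10](/[CH:9]=[CH:6]\[CH:8]=[CH2:7])=[CH2:2])c(F)c1F`. The step drawn here, read from left to right, is a cheletropic loss of sulfur dioxide from a 2,7-dihydrothiepine 1,1-dioxide to a hexa-1,3,5-triene whose middle double bond is cis along the chain. C7-S1 breaks and C2-S1 breaks, so S1 leaves the carbon frame with its two oxygens as `O=S=O`, and the seven-membered ring is gone. The six carbons from C7 to C2 make up the open chain `[CH2:7]=[CH:8]/[CH:6]=[CH:9]\[C:10](=[CH2:2])c1c(F)c(F)c(F)c(F)c1F`. New in it are three double bonds: C7-C8 rises to a double bond, C6-C9 rises to a double bond and C10-C2 rises to a double bond, while C8-C6 drops to a single bond and C9-C10 drops to a single bond. C7 and C2 now each bear two hydrogens and a double bond to carbon, with sulfur gone from both. The two barriers told here count from the reactant at its lowest located minimum; in this class one molecule passes through the saddle point; all at B3LYP-D3(BJ)/def2-SVP in the gas phase, the geometries and harmonic frequencies too. Vibrations keep half a quantum each even at absolute zero: the zero-point energy; its change on the way to the saddle point goes into the barrier. The electronic barrier of this step, 20.1 kcal/mol, becomes 17.4 kcal/mol with zero-point energy: the correction amounts to -2.7 kcal/mol. Among 109 steps of this class the correction runs from -3.0 kcal/mol to -2.5 kcal/mol in four cases of five, with -2.7 kcal/mol as its median; the step told here lies inside that range. The rule to carry over: electronic barrier less 2.7 kcal/mol gives the barrier with zero-point energy, within 0.3 kcal/mol for at least four in five counted steps. Here: 17.4 kcal/mol with the median correction, 17.4 kcal/mol by the calculation: 0.0 kcal/mol apart, inside the margin. With the geometries unchanged, a better level, ωB97M-V/def2-TZVP, gives this step an electronic barrier of 37.0 kcal/mol.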